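What does the barrier of this step come to in two kinds of calculation, and what do I allow for on a next step of its class?

Let us read the groups at the reacting atoms off the drawing: `C[C:6]#[N+:1][N-:9][C:4](OC(F)(F)F)=[CH2:3]>>C[C:6]1=[N:1][N:9]=[C:4](OC(F)(F)F)[CH2:3]1`. The step drawn here, read from left to right, is a 1,5-electrocyclisation of an N-vinyl nitrile imine.

In the reactant, C6 carries a methyl group and is joined by a triple bond to N1, which bears the formal positive charge. N1 is bonded to N9, which bears the formal negative charge. These three atoms make up the nitrile imine unit. N9 is bonded to C4, and C4 carries a trifluoromethoxy group through its oxygen atom; the carbon of that group bears three fluorine atoms. C4 is joined by a double bond to C3, a methylene end with two hydrogens and no other group. The five reacting atoms thus form an open chain with C6 at one end and C3 at the other.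

Between these two ends, C6-C3 forms as a new carbon-carbon bond. In the same step, N9-C4 rises to a double bond, C4-C3 drops to a single bond, and C6-N1 drops to a double bond. No hydrogen passes from one atom to another.

The product is a five-membered ring of C6, N1, N9, C4 and C3 with no formal charges. C6 now bears the methyl group, a double bond to N1 and the new bond to C3, while C4 bears the trifluoromethoxy group and a double bond to N9.

Electronic energies in the gas phase, barriers from the reactant at its lowest located minimum; both levels on geometries from B3LYP-D3(BJ)/def2-SVP. This step's barrier is 18.3 kcal/mol at B3LYP-D3(BJ)/def2-SVP and 17.1 kcal/mol at B3LYP-D3(BJ)/def2-TZVP: it moves by -1.2 kcal/mol. Of its class 99 steps are computed alike: for them that move has a median of -1.2 kcal/mol, and eight of ten lie between -1.5 kcal/mol and -0.8 kcal/mol: this step lies inside that span. What to allow for on a next step of this class computed alike: 0.4 kcal/mol around the barrier at B3LYP-D3(BJ)/def2-SVP with the class's median added, as in eight of ten or more of these steps. On this step itself 18.3 kcal/mol with the median added gives 17.1 kcal/mol, 0.0 kcal/mol from the 17.1 kcal/mol at B3LYP-D3(BJ)/def2-TZVP: within that allowance; without the median added the miss is 1.2 kcal/mol; this step is one of the 99 steps counted.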